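In `c1cc(c2ncc(C(N(C[CH:1]=[CH2:9])c3[c:3]cnn3C)=O)c(c2c1)O)C(F)(F)F>>Cn1nc[c:3]2c1N(C[CH:1][CH2:9]2)C(=O)c1cnc2c(c1O)cccc2C(F)(F)F` the one bond to be made is C9-C3, and no bond is drawn as broken. C9-C1, a double bond in the reactant, becomes single in the product. Which groups sit on or next to these atoms? C3 is the carbon of the methylpyrazole ring that carries the open valence, and the adjacent ring carbon bears the amide nitrogen. That nitrogen also carries the allyl group, in which C1 is the inner alkene carbon and C9 the terminal methylene, and the acyl group of a quinoline with hydroxy and trifluoromethyl substituents. The new ring holds C3, the adjacent ring carbon, the nitrogen, the allylic methylene, C1 and C9, and the open valence of the product stands on C1. The drawing shows a six-membered ring closure by an aryl radical onto an allyl group. How long is the forming bond at the saddle point, and how much has the alkene bond stretched there? The transition state has a C9-C3 length of 2.36 Å in the transition state and C9-C1 at 1.34 Å in the transition state. The alkene bond compares with C9-C1 measuring 1.32 Å at the path's reactant end. The ring-closed structure has C9-C3 at 1.50 Å at the end of the path and C9-C1 at 1.49 Å at the path's product end. How high is the barrier, and where does the step finish? For the energies, barriers start from the path's first minimum, in gas-phase electronic energy. A neural network potential named OrbMol v2 supplied both energies and geometries. The climb comes out as a 4.2 kcal/mol barrier. The ring closure has a reaction energy of -44.3 kcal/mol between the path's two minima. The path began from one initial conformer. The potential approximates ωB97M-V in def2-TZVPD.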